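The forecaster had the drawn structures, the bonds that change, the method and the medium. It had no energy, no distance and no bond order. The reactant is `CC(N)(C=O)CC=O`, and the labelled reaction is `C[C:1](N)(CC=O)[CH:8]=[O:3]>>[O+:3]#[C-:8].C[CH:1](N)CC=O`.

What do the drawings alone say? C1 is a carbon with four substituents: a methyl group, an amino group, a chain that ends in an aldehyde, and the formyl group made of C8, the former H8 and O3. In the products C8 and O3 leave as carbon monoxide, and C1 carries the former H8 in their place. C1-H8 forms. C8-H8 breaks, and C1-C8 breaks. The reacting atoms C1, C8 and H8 form a ring of three atoms at the transition state.

How high would the climb be? The forecaster reasoned that two bonds must be given up before the new bond to hydrogen and the strengthened carbon-oxygen bond could pay anything back. It expected a very costly step for that reason. The forecaster thought that the amino group on C1 could feed electron density toward a positive character developing there, and that the leaving fragment would be steadied on its way to carbon monoxide. It therefore expected a barrier somewhat relieved against that of the simplest aldehyde.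

Where would the hydrogen stand? The forecaster pictured H8 between the two carbons but still closer to C8. It expected the old bond to hydrogen to be visibly stretched and the new contact to C1 to be already drawn in.

What would the saddle point look like as a whole? The forecaster argued that the carbon-carbon bond should be greatly stretched and that the reorganisation toward carbon monoxide should be large. It concluded that the transition state would be late.

Now the calculation, beginning with the geometry. The optimised saddle point has a single imaginary frequency of 1453i cm-1. For the new bond it shows a C1-H8 distance of 1.67 Å at the transition state, against a C1-H8 distance of 1.10 Å at the product end of the path. The blind forecast of 1.45 Å for C1-H8 at the transition state was 0.22 Å too short.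

The next question is the old bond to hydrogen. The reactant minimum has a C8-H8 distance of 1.12 Å at the reactant end of the path, and the saddle point has a C8-H8 distance of 1.11 Å at the transition state. On this length, the forecast of 1.25 Å for C8-H8 was 0.14 Å too long, which counts as a hit.

The carbon-carbon bond remains. The computed structures have a C1-C8 distance of 1.54 Å at the reactant end of the path and then a C1-C8 distance of 2.17 Å at the transition state.

How much does the step cost? A convention comes before the number: energies are given in electronic energy at ωB97M-V/def2-TZVP//B3LYP-D3(BJ)/def2-SVP in the gas phase, unless something else is named, and a barrier is counted from the minimum at the reactant end of the path. The climb comes out as a barrier of 83.9 kcal/mol in electronic energy above the minimum at the reactant end of the path at ωB97M-V/def2-TZVP//B3LYP-D3(BJ)/def2-SVP in the gas phase. The blind forecast of 75.0 kcal/mol for the barrier in electronic energy above the minimum at the reactant end of the path at ωB97M-V/def2-TZVP//B3LYP-D3(BJ)/def2-SVP in the gas phase was 8.9 kcal/mol too low.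

How far have the bonds come at the top? Here charges are IAO charges and bond orders are Wiberg bond orders in the IAO basis, at B3LYP-D3(BJ)/def2-SVP. By that count C1-C8 has covered 41% of the way to its product bond order at the transition state, while C8-H8 has covered 12% of the way to its product bond order. For the new bond, C1-H8 has covered 7% of the way to its product bond order, and the three forming and breaking bonds have made 20% of their change in bond order on average. As to the place of the saddle point on the path, the blind forecast that the transition state would be late does not hold: this is an early transition state.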